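The forecaster could see the structures, the bonds that change, the level and the medium, and could see no number of the calculation. The step as drawn is `n1cc(cc(c1C)C#N)N1C[C@@H]2N(C[C@@H]2C1)[C:2](=[O:3])[O:4][C:1](C)(C)[CH3:5]>>c1(ncc(cc1C#N)N1C[C@H]2[C@@H](C1)CN2[C:2](=[O:4])[OH:3])C.C[C:1](C)=[CH2:5]`. The drawing shows a loss of isobutene from a tert-butyl carbamate. In the labelled reactant the carbamate carbon C2 carries the carbonyl oxygen O3 and the oxygen O4. O4 is bonded to the tertiary carbon C1, and C1 carries the methyl carbon C5 with its hydrogen H5. The carbamate nitrogen belongs to a ring of four atoms. O3-H5 forms, while O4-C1 and C5-H5 break, and the products are a carbamic acid and isobutene.

The forecaster pictured a concerted step with a polar transition state. It expected the O4-C1 bond to stretch ahead of the hydrogen transfer. C1 should take on carbocation character, and the carbamate unit should carry developing negative charge. The methyl groups on C1 should stabilise that carbocation character. The forecaster reasoned that the ring nitrogen would donate its lone pair into C2 and make O3 more basic than the carbonyl oxygen of an ordinary ester. It expected a somewhat lower barrier than for a simple tert-butyl ester. The forecaster thought that the ring nitrogen would be somewhat pyramidal, and it expected this to reduce the donation slightly. It judged that the cyanopyridine would be too remote to matter. The forecaster reasoned that nothing would stabilise the charge separation in the gas phase, and it expected no relief for the barrier from that side. For H5 the forecaster reasoned from a basic O3 and a weakly acidic C5. It expected H5 to sit roughly between C5 and O3 in the transition state. The transfer should be incomplete there because the carbon-oxygen cleavage should be further on. The forecaster expected C5-H5 to be clearly stretched and O3-H5 to be slightly longer.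

Both energies and geometries stem from OrbMol v2, a neural network potential. The potential was fitted to ωB97M-V in def2-TZVPD. Each electronic energy holds a correction from a small network taught on similar steps at the potential's target DFT level. Gas-phase electronic energy is meant, measured from the reactant-side minimum. This step has an activation barrier of 41.9 kcal/mol. The blind forecast of 39.0 kcal/mol for the barrier lies 2.9 kcal/mol under the calculated value. The step as a whole has an energy of reaction of 10.0 kcal/mol from start to end of the path, the products lying together as one complex. The barrier rests on a single initial conformer.

Now the geometry, with the carbon-oxygen bond that breaks. The reactant has O4-C1 measuring 1.46 Å in the path's first minimum, against an O4-C1 distance of 2.16 Å in the transition state. Bond orders are Wiberg's, by GFN2-xTB. The same bond shows an O4-C1 bond order of 0.23 in the transition state. In the drawn reactant C2-O3 is a double bond and C2-O4 a single bond, and in the drawn products these two are exchanged. C1-C5 is drawn single in the reactant and double in isobutene. Around C2 the computation shows a C2-O3 bond order of 1.34 in the transition state and a C2-O4 bond order of 1.40. Between the two carbons of the alkene there is a C1-C5 bond order of 1.35.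

Next comes the hydrogen, on its carbon side, where the calculation finds a C5-H5 bond order of 0.54. The reactant has C5-H5 of length 1.09 Å at the reactant end of the path, against a C5-H5 distance of 1.26 Å in the transition state. The forecast of 1.28 Å for C5-H5 is 0.02 Å longer than the calculated value. On the oxygen side the optimised structure shows an O3-H5 bond order of 0.29. The product has O3-H5 of length 0.97 Å at the end of the path, against an O3-H5 distance of 1.39 Å in the transition state. The guess of 1.36 Å for O3-H5 is 0.03 Å shorter than the calculated value. Electronic energies include no zero-point energy, while a hydrogen moves in this step.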